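`N[O:8][C:6](=O)C[CH2:9]O`

The ring of four atoms in which the bonds change at the saddle point, C9, C6, O8 and H9, belongs to the reaction `N[O:8][C:6](=O)C[CH2:9]O>>O=[C:6]1C[CH:9]1O.N[OH:8]`. A carbon-carbon bond forms, a hydrogen-oxygen bond forms, a carbon-hydrogen bond breaks and a carbon-oxygen bond breaks: this step and the other members of its class, steps that start from one molecule, taken from two public data sets and computed anew, share this pattern of bonds. For the class it counts which bonds change and which of them share an atom, nothing else in the molecule; no member has more than 10 non-hydrogen atoms. The reactant `N[O:8][C:6](=O)C[CH2:9]O` is an uncharged open chain of three carbon atoms. At one end stands C6, a carbonyl carbon that also carries O8, and O8 in turn carries an amino group. At the other end stands C9, a methylene carbon that bears a hydroxyl group and two hydrogens, H9 among them. One further methylene carbon links C9 to C6. This one molecule gives two. The C6-O8 bond breaks and the C9-H9 bond breaks. The C9-C6 bond forms between the two ends of the chain, and the O8-H9 bond forms between the oxygen cut from C6 and the hydrogen cut from C9. The product `O=[C:6]1C[CH:9]1O` is new in its three-membered carbon ring, in which C6 bears the carbonyl oxygen and C9 the hydroxyl group and a single hydrogen. The second product, `N[OH:8]`, is hydroxylamine, with O8 now bearing the amino group and the former H9. In this class one molecule passes through the saddle point; its barriers here are measured from the minimum at the reactant end of the path, at B3LYP-D3(BJ)/def2-SVP, gas phase, on that level's own geometries and harmonic frequencies. The energy that vibrations keep at absolute zero, the zero-point energy, differs between starting point and saddle point: that difference is added to the electronic barrier. This step has an electronic barrier of 98.5 kcal/mol; with zero-point energy it stands at 93.5 kcal/mol: a correction of -5.0 kcal/mol. 34 of this class's steps give a median correction of -5.5 kcal/mol; their middle four fifths span -6.7 kcal/mol to -3.9 kcal/mol; the step told here lies inside that range. For a further step of the class: its electronic barrier less 5.5 kcal/mol, margin 1.6 kcal/mol: enough in at least four of five counted steps. Tried on this step: 98.5 kcal/mol with 5.5 kcal/mol taken off comes to 93.0 kcal/mol; the calculation gives 93.5 kcal/mol: 0.5 kcal/mol off, inside the margin.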